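A: Start from the reactant as drawn, `[H]/N=[CH:6]\[C@H:7](C)[C@H:5](N)[NH:2]N`. C6 is an imine carbon, double bonded to a nitrogen that bears one hydrogen. C7 is bonded to C6 and carries a methyl group. C5 is bonded to C7 and carries an amino group and the hydrazinyl nitrogen N2, which itself bears a further amino group.

B: And the products?

A: `C/[CH:7]=[CH:5]\N` and `[H]/N=[CH:6]\[NH:2]N`. N2-C6 forms. C7-C6 breaks, and C5-N2 breaks. C5-C7 rises to a double bond. So N2 moves from C5 to C6 and the carbon chain splits in two.

B: The reacting atoms N2, C5, C7 and C6 form a ring of four atoms at the transition state. What would one expect from the structures alone?

A: The forecaster reasoned that a four-centre exchange of sigma bonds should allow poor orbital overlap, so the barrier should be high. The forecaster pictured the lone pair of N2 attacking an electrophilic C6 as the leading event. It reasoned that this attack would push C7-C6 apart, with the released electrons expected to build the C5-C7 double bond. The forecaster thought the amino group on C5 would assist the departure of N2, and it expected the rupture of C5-N2 to come after the making of N2-C6. That rupture was expected to be completed beyond the saddle point, so the path would run in two stages through a single transition state. The forecaster judged that the bond changes would be roughly midway at the saddle point, so the transition state should be central.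

B: Then follow the path. Conventions before anything else.

A: On the energies, barriers are counted from the minimum at the reactant end of the path; unless something else is named they are given in electronic energy, in the gas phase, at B3LYP-D3(BJ)/def2-SVP. On the bonds, by bond order is meant the Wiberg bond order in the IAO basis.

B: Where do N2 and C6 stand at the start of the stretch, and what do the two bonds that must break look like there?

A: In the calculation, 2% into the stretch of the path in which the bonds change, the electronic energy at B3LYP-D3(BJ)/def2-SVP in the gas phase stands at 27.5 kcal/mol above the minimum at the reactant end of the path; N2-C6 is 2.18 Å long (bond order 0.12), C7-C6 is 1.54 Å long (0.96), C5-N2 is 1.48 Å long (0.94).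

B: How high is the top of the climb?

A: The saddle point gives a 58.8 kcal/mol barrier in electronic energy above the minimum at the reactant end of the path at B3LYP-D3(BJ)/def2-SVP in the gas phase. With the energy recomputed on the same geometry, the step has a 62.8 kcal/mol barrier in electronic energy above the minimum at the reactant end of the path at ωB97M-V/def2-TZVP//B3LYP-D3(BJ)/def2-SVP in the gas phase.

B: And against the estimate made from the structures?

A: The blind forecast of 38.0 kcal/mol for the barrier in electronic energy above the minimum at the reactant end of the path at B3LYP-D3(BJ)/def2-SVP in the gas phase came out 20.8 kcal/mol too low.

B: Where on the stretch does that top lie?

A: The transition state lies at 49% of the stretch of the path in which the bonds change. As to its position, the blind forecast that the transition state would be central holds: judged by how far the bond changes have come, the transition state is central.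

B: Now the sequence of the three bonds. What is settled for the carbon-carbon bond?

A: Along the path N2-C6 changes before C7-C6. Along the path C7-C6 lags behind C5-N2.

B: And the two bonds at N2, set against each other?

A: The blind forecast that N2-C6 would change before C5-N2 along the path stays open: the calculation does not settle it.

B: Does the path show separate stages?

A: On the shape of the path: the forecast that the path would run in two stages does not hold: the path runs in one stage.

B: Then look at the product end. What is left between the two fragments, and what has N2-C6 become?

A: At the close of the stretch the optimised path shows this: 100% into the stretch of the path in which the bonds change, the electronic energy at B3LYP-D3(BJ)/def2-SVP in the gas phase stands at 24.1 kcal/mol above the minimum at the reactant end of the path; N2-C6 is 1.41 Å long (bond order 1.04), C7-C6 is 2.55 Å long (0.05), C5-N2 is 2.65 Å long (0.01).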